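Which nitrogen end of the azide `N#Cc1ccc([N:9]=[N+:4]=[N-:3])cc1` bonds to the selenium-bearing carbon of the alkene `C[Se][CH:7]=[CH2:5]`?

The answer starts from the atoms. The azide is a chain of three nitrogen atoms: N9 carries the aromatic ring with its cyano group, N4 stands in the middle, and N3 is the terminal atom. The alkene has two different carbons: C7 carries the methylselenyl group, and C5 is a methylene end. Each reactant must use both of its ends, so a ring of five atoms closes, and the two ends of the chain can meet the two carbons in exactly two ways.

In the substituted carbon at terminal nitrogen path, drawn as `N#Cc1ccc([N:9]=[N+:4]=[N-:3])cc1.C[Se][CH:7]=[CH2:5]>>C[Se][C@H:7]1[N:3]=[N:4][N:9](c2ccc(C#N)cc2)[CH2:5]1`, the bonds N9-C5 and N3-C7 form. Its product is `C[Se][C@@H:7]1[CH2:5][N:9](c2ccc(C#N)cc2)[N:4]=[N:3]1`, in which C7 is bonded to N3 and C5 is bonded to N9. In the substituted carbon at substituted nitrogen path, drawn as `N#Cc1ccc([N:9]=[N+:4]=[N-:3])cc1.C[Se][CH:7]=[CH2:5]>>C[Se][C@@H:7]1[N:9](c2ccc(C#N)cc2)[N:4]=[N:3][CH2:5]1`, the pairing is crossed, and N9-C7 and N3-C5 form. Its product is `C[Se][C@H:7]1[CH2:5][N:3]=[N:4][N:9]1c1ccc(C#N)cc1`, in which C7 is bonded to N9, the nitrogen that carries the aromatic ring, and C5 is bonded to N3. Walk round each ring from N9, going away from N4: one product gives C5 and then C7, the other gives C7 and then C5. The two products have the same atoms and differ in how these are linked. On each path N9-N4 drops to a single bond and C5-C7 drops to a single bond.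

The same atoms take part on both paths, and only the pairing differs. That leaves three questions open. How far has each new bond come at each transition state? How high does each transition state lie above the starting molecules? And in what do the two transition states differ?

Take the bonds now. By bond order is meant the Wiberg bond order in the IAO basis, at B3LYP-D3(BJ)/def2-SVP. Each transition state holds the reacting atoms in a ring of five atoms. On the pairing that joins C7 to N3, the bonds to ask about are N9-C5 and N3-C7. N9-C5 stands at 35% of its change in bond order at the transition state of the substituted carbon at terminal nitrogen path, and N3-C7 stands at 35% of its change in bond order. Turn to the crossed pairing and ask the same of N9-C7 and N3-C5. N9-C7 stands at 26% of its change in bond order at the transition state of the substituted carbon at substituted nitrogen path, and N3-C5 stands at 43% of its change in bond order.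

Next come the heights. Unless the sentence names something else, read every energy as electronic energy at ωB97M-V/def2-TZVP on geometries from B3LYP-D3(BJ)/def2-SVP in the gas phase and every barrier as measured from the separated molecules. Both paths begin from the same two molecules. For their two transition states, the calculation finds that from the substituted carbon at substituted nitrogen path to the substituted carbon at terminal nitrogen path the barrier in electronic energy above the separated molecules at ωB97M-V/def2-TZVP//B3LYP-D3(BJ)/def2-SVP in the gas phase goes up by 1.6 kcal/mol, from 19.2 kcal/mol to 20.8 kcal/mol. On the opening question, the substituted carbon at substituted nitrogen path is favoured over the substituted carbon at terminal nitrogen path, of the paths computed.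

What of the two products? The reaction energy in electronic energy between the separate, relaxed molecules of the two sides at ωB97M-V/def2-TZVP//B3LYP-D3(BJ)/def2-SVP in the gas phase on the substituted carbon at terminal nitrogen path, -31.0 kcal/mol, is higher than that on the substituted carbon at substituted nitrogen path, -32.4 kcal/mol.

What sets the transition states apart? One place to look is how far along its path each one stands. The transition state is early in both paths, and the mean share of their change in bond order that the two forming bonds have made at the transition state of the substituted carbon at substituted nitrogen path, 34%, and that at the transition state of the substituted carbon at terminal nitrogen path, 35%, are about the same. A second place to look is how evenly the two new bonds share the change in each ring. The synchronicity at the transition state of the substituted carbon at terminal nitrogen path, 1.00, is larger than that at the transition state of the substituted carbon at substituted nitrogen path, 0.75. On the crossed pairing, which of the two new bonds has come further? N3-C5 is further along than N9-C7 at the transition state of the substituted carbon at substituted nitrogen path.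

One comparison remains, that of the two barriers from the geometry calculation itself. The barrier in electronic energy above the separated molecules at B3LYP-D3(BJ)/def2-SVP in the gas phase on the substituted carbon at terminal nitrogen path, 14.5 kcal/mol, is higher than that on the substituted carbon at substituted nitrogen path, 11.8 kcal/mol.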